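The drawn structures fix which groups sit on the reacting atoms. In the diene `CS(=O)(=O)[C:7]([CH:4]=[CH2:3])=[CH2:6]` the methylsulfonyl group stands on C7, an inner carbon. C7 is bonded directly to the methylene end C6, and it reaches the other methylene end, C3, through C4. In the aldehyde `COC(=O)C[CH:9]=[O:8]` the carbon C9 is double-bonded to O8 and carries a methylene group that leads on to a methyl ester.

These two molecules can join in two ways. Each way forms two bonds, one from a diene end to C9 and one from the other diene end to O8. The meta paths join C6 to C9 and C3 to O8, as drawn in `CS(=O)(=O)[C:7]([CH:4]=[CH2:3])=[CH2:6].COC(=O)C[CH:9]=[O:8]>>COC(=O)C[C@@H:9]1[CH2:6][C:7](S(C)(=O)=O)=[CH:4][CH2:3][O:8]1`. The para paths join C3 to C9 and C6 to O8, as drawn in `CS(=O)(=O)[C:7]([CH:4]=[CH2:3])=[CH2:6].COC(=O)C[CH:9]=[O:8]>>COC(=O)C[C@H:9]1[CH2:3][CH:4]=[C:7](S(C)(=O)=O)[CH2:6][O:8]1`. On every path the reacting atoms form a ring of six atoms at the transition state, and over the step C9-O8, C3-C4 and C6-C7 drop to single bonds while C4-C7 rises to a double bond. Each pairing comes in an endo and an exo form, and the four members are endo meta, exo para, endo para and exo meta.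

The forecaster reasoned that the sulfonyl group would drain electron density from C6, while C3 would stay the more nucleophilic end. It expected C9 to act as the electrophilic atom and O8 as the nucleophilic one. The forecaster argued that C3 with C9 and O8 with C6 would be the best electronic match, and that both para paths should lie below both meta paths. The forecaster reasoned that the ester-bearing chain on C9 would offer no real conjugative help in the endo arrangement, and that exo should edge out endo in each pair. The forecaster expected that the barriers would rise from exo para through endo para and exo meta to endo meta.

Unless something else is named, barriers are counted from the separated molecules and given in electronic energy, in the gas phase, at ωB97M-V/def2-TZVP//B3LYP-D3(BJ)/def2-SVP. The blind forecast that the barriers would rise in the order the exo para path, the endo para path, the exo meta path and the endo meta path does not hold: in rising order of the barrier in electronic energy above the separated molecules at ωB97M-V/def2-TZVP//B3LYP-D3(BJ)/def2-SVP in the gas phase: the endo para path, 19.1 kcal/mol, and the exo para path, 19.7 kcal/mol, and the endo meta path, 19.9 kcal/mol, about the same; the exo meta path, 22.9 kcal/mol.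

Set side by side, the barrier in electronic energy above the separated molecules at ωB97M-V/def2-TZVP//B3LYP-D3(BJ)/def2-SVP in the gas phase of the endo para path and that of the exo para path lie 0.6 kcal/mol apart, which counts as about the same. The endo para path and the exo para path lie too close to name a winner. For the two endo paths, the barrier in electronic energy above the separated molecules at ωB97M-V/def2-TZVP//B3LYP-D3(BJ)/def2-SVP in the gas phase of the endo meta path and that of the endo para path lie 0.8 kcal/mol apart, which counts as about the same. Across both regiochemistry and shape, the barrier in electronic energy above the separated molecules at ωB97M-V/def2-TZVP//B3LYP-D3(BJ)/def2-SVP in the gas phase of the exo meta path lies 3.8 kcal/mol above that of the endo para path. Over all four members the calculation finds a range of 3.8 kcal/mol between the lowest and the highest value of the barrier in electronic energy above the separated molecules at ωB97M-V/def2-TZVP//B3LYP-D3(BJ)/def2-SVP in the gas phase in the series.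

The two kinds of product ring differ in where the sulfonyl-bearing carbon stands relative to O8. Turning to these products, in rising order of the reaction energy in electronic energy between the separate, relaxed molecules of the two sides at ωB97M-V/def2-TZVP//B3LYP-D3(BJ)/def2-SVP in the gas phase: the endo meta path, -33.0 kcal/mol, and the exo meta path, -33.0 kcal/mol, about the same; the endo para path, -31.9 kcal/mol, and the exo para path, -31.9 kcal/mol, about the same.

Next come the saddle points themselves. The bond orders are of Wiberg's kind, in the IAO basis and the charges are IAO charges, at B3LYP-D3(BJ)/def2-SVP. The transition state is central in all four paths. On average the two forming bonds stand at 43% of their change in bond order at the transition state of the endo para path; on average the two forming bonds stand at 43% of their change in bond order at the transition state of the endo meta path. On average the two forming bonds stand at 42% of their change in bond order at the transition state of the exo para path; on average the two forming bonds stand at 42% of their change in bond order at the transition state of the exo meta path. The endo para saddle point has a synchronicity of 0.99 at the transition state of the endo para path, and at the transition state of the endo para path, C6-O8 and C3-C9 are about equally far along. The remaining three show a synchronicity of 0.96 at the transition state of the endo meta path, a synchronicity of 0.92 at the transition state of the exo para path and a synchronicity of 0.89 at the transition state of the exo meta path.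

The charges on the two diene ends can be read path by path. On the exo para path, with its C3-C9 bond, the calculation has a charge of -0.30 e on C3 at the transition state of the exo para path and a charge of -0.11 e on C6. On the exo meta path, with its C6-C9 bond, the optimised structure carries a charge of -0.30 e on C6 at the transition state of the exo meta path and a charge of -0.12 e on C3. The endo para path shows a charge of -0.28 e on C3 at the transition state of the endo para path and a charge of -0.12 e on C6. The endo meta path shows a charge of -0.29 e on C6 at the transition state of the endo meta path and a charge of -0.12 e on C3.

A second set of barriers exists for the same saddle points. The endo meta path has a barrier of 11.9 kcal/mol in electronic energy above the separated molecules at B3LYP-D3(BJ)/def2-SVP in the gas phase on the endo meta path. The exo para path has a barrier of 13.1 kcal/mol in electronic energy above the separated molecules at B3LYP-D3(BJ)/def2-SVP in the gas phase on the exo para path. The endo para path has a barrier of 12.4 kcal/mol in electronic energy above the separated molecules at B3LYP-D3(BJ)/def2-SVP in the gas phase on the endo para path. The exo meta path has a barrier of 15.9 kcal/mol in electronic energy above the separated molecules at B3LYP-D3(BJ)/def2-SVP in the gas phase on the exo meta path.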